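Two bonds have to be broken and none made in `CC(C)[n:1]1[n:7][n:2][c:4](-c2ccccc2)[n:6]1>>CC(C)[N-:1][N+:6]#[C:4]c1ccccc1.[N:7]#[N:2]`: C4-N2 and N1-N7. The step drawn here, read from left to right, is a loss of dinitrogen from a 2-substituted tetrazole to a nitrile imine. The reactant `CC(C)[n:1]1[n:7][n:2][c:4](-c2ccccc2)[n:6]1` is a five-membered ring of four nitrogen atoms and one carbon atom, linked in the sequence N1, N7, N2, C4, N6 and back to N1. N1 carries an isopropyl group and C4 a phenyl ring, while N7, N2 and N6 carry no substituent. Each of the two broken bonds has one end on a substituted ring atom: C4 in C4-N2 and N1 in N1-N7. One product, `[N:7]#[N:2]`, is dinitrogen, built from N7 and N2, with N7-N2 drawn as a triple bond. The other, `CC(C)[N-:1][N+:6]#[C:4]c1ccccc1`, is an open chain of N1, N6 and C4, with a formal negative charge on N1, a formal positive charge on N6, and C4-N6 drawn as a triple bond. Every barrier here is an electronic energy at B3LYP-D3(BJ)/def2-SVP; the structures are the gas-phase ones throughout, and a solvent model is laid on them in single-point calculations; a barrier is counted from the reactant at its lowest located minimum. This step has a barrier of 47.3 kcal/mol in a conductor-like polarizable continuum model of acetonitrile and one of 48.4 kcal/mol in the SMD (solvation model based on density) continuum model of acetonitrile; that makes a shift of +1.1 kcal/mol. Among the steps counted for the class, 274 in all, the same change of model shifts the barrier by +1.1 kcal/mol in the median, and by +0.7 kcal/mol to +1.3 kcal/mol in eight of ten; this step is one of the counted; it lies within that span. If a further step of this class is in question, add 1.1 kcal/mol to the value in the conductor-like model of acetonitrile, and the result estimates that step's barrier in the SMD model of acetonitrile, in most cases within 0.4 kcal/mol, the span's greatest distance from the median; the margin takes up the spread of the shift: how near a continuum model comes to a real solvent is another matter. For the step at hand, 47.3 kcal/mol plus 1.1 kcal/mol gives 48.4 kcal/mol, the very value computed in the SMD model of acetonitrile, to the tenth; with nothing added the gap would be 1.1 kcal/mol.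

How often such an estimate holds was counted on some computed cases of the class; for further cases it may hold less often.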